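`O=[S@@:7]1[CH2:1][CH:4]=[CH:6][C@H:3](C2CCC2)[O:8]1>>O=[S:7]=[O:8].C1CC(/[CH:3]=[CH:6]/[CH:4]=[CH2:1])C1`

`O=[N+]([O-])c1cccc([C@H:3]2[CH:6]=[CH:4][CH2:1][S@@:7](=O)[O:8]2)c1>>O=[N+]([O-])c1cccc(/[CH:3]=[CH:6]/[CH:4]=[CH2:1])c1.O=[S:7]=[O:8]`

As drawn, from left to right, either reaction is a retro-hetero-Diels-Alder loss of sulfur dioxide from a sultine to a diene.

Same in both: the ring and everything that happens to it. Each reactant is a six-membered ring running S7, C1, C4, C6, C3, O8 and back to S7. S7 is bonded to the methylene carbon C1 and the ring oxygen O8, and it also carries an unlabelled oxygen on a double bond. C4 and C6 share the ring's carbon-carbon double bond. C3 bears one hydrogen and is bonded to C6 and O8.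

Bond changes, identical for the two reactions: C1-S7 breaks and C3-O8 breaks, so the ring opens in two places. C1-C4 rises to a double bond, C6-C3 rises to a double bond, and C4-C6 drops to a single bond. O8-S7 rises to a double bond.

Products: S7, O8 and the unlabelled oxygen leave as sulfur dioxide. C1, C4, C6 and C3 stay behind as an open-chain diene, with C1 a terminal methylene and the C6-C3 double bond drawn trans.

What differs is the one group on C3. It sits directly on a reacting atom, at the carbon end of the C3-O8 bond, and it stays on C3 in the diene. In the cyclobutyl member it is a saturated four-membered carbon ring, attached through one ring carbon. In the 3-nitrophenyl member it is a benzene ring attached through one ring carbon, with a nitro group meta to that attachment.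

Both members' barriers are counted from the reactant at its lowest located minimum; both kinds of energy are computed on one set of geometries, optimised at B3LYP-D3(BJ)/def2-SVP, with the harmonic frequencies from there; the barriers are given at B3LYP-D3(BJ)/def2-SVP, in the gas phase, all of them; at 1.0 kcal/mol or less a gap counts as too close to call; the free energies are for 298.15 K, each molecule taken as an ideal gas at 1 atm.

In electronic energy one finds a barrier of 19.1 kcal/mol for the cyclobutyl member and of 17.2 kcal/mol for the 3-nitrophenyl member; between the two lies a gap of 1.9 kcal/mol, the 3-nitrophenyl member being the lower.

In free energy, the cyclobutyl member has a barrier of 16.9 kcal/mol and the 3-nitrophenyl member one of 15.3 kcal/mol; the gap is 1.6 kcal/mol, and the lower barrier is the 3-nitrophenyl member's.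

With the change of the kind of energy the cyclobutyl member's barrier moves by -2.2 kcal/mol and the 3-nitrophenyl member's by -1.9 kcal/mol; the 3-nitrophenyl member's barrier less the cyclobutyl member's makes a gap of -1.9 kcal/mol before the change and of -1.6 kcal/mol after, a move of 0.3 kcal/mol.

Over 289 counted pairs, made of 249 reactions of this class, a barrier's move has a median size of 1.9 kcal/mol, a gap's move one of 0.3 kcal/mol, and eight of ten gaps move by no more than 0.6 kcal/mol; 148 of the pairs have a gap that is called in electronic energy: in free energy the order is kept in 138 of these, turned round in none and too close to call in 10; this pair is among those counted.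

For a further pair of this class, the gap in electronic energy carries over to free energy as it is, within 0.6 kcal/mol in eight cases of ten; the barriers themselves move at least twice as far: 1.9 kcal/mol in the median against 0.3 kcal/mol; these numbers are on the change of the kind of energy alone, not on how true the harmonic treatment is.

With 0.3 kcal/mol, the move of this pair's gap lies within the allowance of 0.6 kcal/mol; the order of the two holds, with the 3-nitrophenyl member the lower in electronic energy as in free energy.

How often such an estimate holds was counted on some computed cases of the class; for further cases it may hold less often.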